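`[C:3]1([CH2:1][C@H:9]([CH2:5][CH2:2][O:7]1)[NH:4]Cc1cc2cccc(c2nc1N1CCCC1)Cl)([CH3:8])[CH3:6]`

Beside the ring I want to walk you through sit a pair of methyl groups, C6 and C8, both on C3, and the amine N4 on C9, which runs through a methylene to a quinoline carrying a chlorine and a pyrrolidine ring: `[C:3]1([CH2:1][C@H:9]([CH2:5][CH2:2][O:7]1)[NH:4]Cc1cc2cccc(c2nc1N1CCCC1)Cl)([CH3:8])[CH3:6]`. The ring itself reads C3-C1-C9-C5-C2-O7, with O7 bonded back to C3. The step is a tetrahydropyran ring moving out of its chair. Here the ring folds and its substituents ride along on it; no bond forms or breaks, and start and end are drawn alike. The coordinates and energies were obtained with OrbMol v2, a neural network potential. Now look at the corners of the ring. C3 holds both methyl groups and is bonded to the ring oxygen O7 and to the ring methylene C1. C1 in turn links C3 to C9, the stereocentre that carries N4, with hydrogen as its other substituent. On the far side, C5 and C2 are bare methylenes leading from C9 round to O7. The quinoline arm hangs off N4: the pyrrolidine nitrogen sits on the quinoline carbon beside the ring nitrogen, the methylene sits on the neighbouring carbon, and the chlorine sits out on the benzene ring. The drawing leaves the shape open. Which chair does the ring sit in, and where do C6, C8 and N4 point? Is that chair the lower of the pair? Where does the ring go from it, how deep is the pucker along the way, and what does the trip cost?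

The chair is the one in which C6 on C3 is equatorial, C8 on C3 is axial and N4 on C9 is equatorial. Whether this chair is the lower of the two was not computed. From the chair the ring passes to a twist-boat. In the chair the ring's puckering amplitude is 0.55 Å, at the top 0.58 Å, in the twist-boat 0.77 Å. The zero is the starting minimum, with gas-phase electronic energy. The ring pays a climb of 8.7 kcal/mol to the saddle point. A single initial conformer stands behind the barrier. The end lies 3.5 kcal/mol above the start. That leaves 5.2 kcal/mol for the reverse step. The potential imitates ωB97M-V with def2-TZVPD. All of these figures belong to the path just walked. Other ways out of this chair, and the other chair, were not computed.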